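At the reactant end of the path stand the two partners of the reaction as drawn: `C=C[C:9](C(=O)OC)=[N+:5]=[N-:8].c1cc(C[C:7]#[CH:4])co1>>C=C[C@:9]1(C(=O)OC)[N:5]=[N:8][C:7](Cc2ccoc2)=[CH:4]1`. The step drawn here, read from left to right, is a 1,3-dipolar cycloaddition of a diazo compound to an alkyne.

In the diazo compound `C=C[C:9](=[N+:5]=[N-:8])C(=O)OC`, C9 carries a vinyl group and a methyl ester group. C9 is drawn with a double bond to N5; N5 bears the formal positive charge and a double bond to the terminal atom N8, and N8 bears the formal negative charge. In the alkyne `[CH:4]#[C:7]Cc1ccoc1`, C7 and C4 are joined by a triple bond. C4 is the terminal carbon and carries a hydrogen, whereas C7 carries a methylene group that links the alkyne to a furan ring of five atoms.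

The product `C=C[C@@:9]1(C(=O)OC)[CH:4]=[C:7](Cc2ccoc2)[N:8]=[N:5]1` contains a new ring of five atoms, which runs through C9, N5, N8, C7 and C4. Two new bonds close this ring: C9-C4 forms between the substituted carbon of the diazo compound and the terminal alkyne carbon, and N8-C7 forms between the terminal nitrogen and the internal alkyne carbon. C9-N5 drops to a single bond. C4-C7 is drawn as a triple bond in the alkyne and as a double bond in the ring. The ring of the product shows a double bond between N5 and N8. In that ring, C9 carries the vinyl group and the ester group, C7 carries the methylene group with the furan, and C4 carries its hydrogen.

Here the level is B3LYP-D3(BJ)/def2-SVP in the gas phase, energies are told in electronic energy and a barrier is measured from the complex of the two partners, save where something else is named. By bond order is meant the Wiberg bond order in the IAO basis. The pairs to watch are C9 with C4 and N8 with C7. How far apart do they stand, and how high is the energy, near the start of the stretch in which the bonds change? 2% into the stretch of the path in which the bonds change, the electronic energy at B3LYP-D3(BJ)/def2-SVP in the gas phase stands at 14.7 kcal/mol above the complex of the two partners; C9-C4 is 2.57 Å long (bond order 0.06), N8-C7 is 2.52 Å long (0.06).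

Where does the transition state lie? The transition state comes at 36% of the stretch of the path in which the bonds change. How high is the barrier there? For this climb the calculation gives a 24.6 kcal/mol barrier above the complex of the two partners, in electronic energy at B3LYP-D3(BJ)/def2-SVP in the gas phase. Beside it stands a 26.2 kcal/mol barrier above the complex of the two partners, in electronic energy at ωB97M-V/def2-TZVP//B3LYP-D3(BJ)/def2-SVP in the gas phase.

At the transition state the reacting atoms form a ring of five atoms. Its shape is s-trans: the non-reacting carbonyl group on C9 has its oxygen on the side of its bond to C9 away from the double bond C9-N5. How far have the two forming bonds come at that point? At the transition state the two forming bonds stand, on average, at 30% of their change in bond order; under 40% counts as early and over 60% as late, so it is early; the per cent of the stretch measures something else, the place on the way. Along the path the bonds change in one stage.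

The two bonds to read next are C9-C4 and N8-C7. 73% into the stretch of the path in which the bonds change, the electronic energy at B3LYP-D3(BJ)/def2-SVP in the gas phase stands at 2.9 kcal/mol above the complex of the two partners; C9-C4 is 1.84 Å long (bond order 0.76), N8-C7 is 1.78 Å long (0.78). From the point at 73% of that stretch the energy has 33.5 kcal/mol yet to fall to the minimum at the product end of the path. In the calculation the step has a -30.6 kcal/mol reaction energy between the minima at the two ends of the path, in electronic energy at B3LYP-D3(BJ)/def2-SVP in the gas phase.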